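Groups at the reacting atoms, straight from the drawing `FC(F)(F)C=[C:6]=[O:3].CO[C:9](C)=[C:7]=O>>CO[C@@:9]1(C)/[C:6](=C/C(F)(F)F)[O:3][C:7]1=O`: C9 carries a methoxy group and a methyl group, and the carbon double-bonded to C6 carries a trifluoromethyl group and one hydrogen. The step drawn here, read from left to right, is a [2+2] cycloaddition of two ketenes to a 4-alkylidene beta-lactone (the diketene type). On the left, the trifluoromethyl ketene has C6 as its central carbon and O3 as its oxygen. Its partner, the ketene with the methoxy and methyl groups, has C7 as its central carbon and C9 as its substituted end, and the oxygen on C7 carries no label. On the right stands a single molecule, built on a ring of four atoms, three carbons and one oxygen. Note for later: each ketene gives up a different double bond. The trifluoromethyl ketene reacts through its carbon-oxygen double bond, its partner through its carbon-carbon double bond. New on the product side are C9-C6 and C7-O3. C9-C7 drops to a single bond, and C6-O3 drops to a single bond. C9 is now a ring carbon with one defined configuration in the drawing. The double bond leaving the ring at C6 is also drawn with one defined geometry. C7 is the carbonyl carbon of the lactone. Each reaction energy is the difference between the separate, relaxed molecules of the two sides: what the product side has, less what the reactant side has; a single level serves throughout, B3LYP-D3(BJ)/def2-SVP in the gas phase, for geometries and harmonic frequencies too; the class is one in which two molecules become one. The electronic reaction energy of this step, -37.8 kcal/mol, becomes -33.8 kcal/mol with zero-point energy: the correction amounts to +4.0 kcal/mol. Zero-point energy is what vibrations hold even at absolute zero; two molecules end as one, so free motion has turned into further vibrations, and the product side holds more zero-point energy. Over 22,029 computed steps of every class in which two molecules become one (up to 28 non-hydrogen atoms), the corrections have their median at +4.5 kcal/mol; +3.4 kcal/mol to +5.6 kcal/mol holds four in five; where no class is known, add 4.5 kcal/mol to the electronic reaction energy and keep a margin of 1.1 kcal/mol. That count is mostly of cycloadditions, though, and a whole class of any kind can lie outside its margin. In this class by itself 134 steps are counted: a median correction of +4.1 kcal/mol, with four in five from +3.8 kcal/mol to +4.7 kcal/mol; this step lies inside that range. To estimate the reaction energy with zero-point energy of a further step of this class, add 4.1 kcal/mol to its electronic reaction energy and allow 0.6 kcal/mol, as far as that range reaches from the median; neither margin says how accurate a reaction energy is at this level: each measures the spread of the correction. This step by the coarser rule: -33.3 kcal/mol, against -33.8 kcal/mol from the calculation, a gap of 0.5 kcal/mol, inside that rule's margin of 1.1 kcal/mol. The class's rule, worked likewise: -37.8 kcal/mol plus 4.1 kcal/mol gives -33.7 kcal/mol, 0.1 kcal/mol from the computed -33.8 kcal/mol, inside the class's margin of 0.6 kcal/mol; here the class's rule comes nearer.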